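Start with the groups, as you see them in the drawing: `[CH:4]#[N+:5][S-:9].c1ccc(/[CH:8]=[N:7]/C2CC2)cc1>>c1ccc([C@H:8]2[CH:4]=[N:5][S:9][N:7]2C2CC2)cc1`. Partner A is `[CH:4]#[N+:5][S-:9]`, which bears C4, N5 and S9, and partner B is `[CH:8](=[N:7]\C1CC1)/c1ccccc1`, which bears N7 and C8. On partner A, C4 carries a single hydrogen, and N5 stands between C4 and S9. On partner B, C8 carries a hydrogen and a phenyl ring, and N7 carries a cyclopropyl group. As drawn, from left to right, this step is a 1,3-dipolar cycloaddition of a nitrile sulfide to an imine. This way round is one of two ways in which these two partners could add; calculation alone does not settle which way such partners take in an experiment.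

What has to change? Two new bonds are needed: C4-C8 forms, and S9-N7 forms. C8-N7 drops to a single bond, and C4-N5 is drawn triple on the left and double on the right. The product holds a five-membered ring. How far has each new bond come at the saddle point, and how high is the climb to it?

Take the geometry. The optimised saddle point has lengths of 2.05 Å for C4-C8 and 2.60 Å for S9-N7 at the transition state. For scale, take C4-C8 at 1.54 Å at the product end of the path and S9-N7 at 1.76 Å. What about the bond orders? By bond order is meant the Wiberg bond order in the IAO basis, by charge the IAO charge, at B3LYP-D3(BJ)/def2-SVP. With that meaning in mind, the bond order of C4-C8 at the transition state, 0.40, is larger than that of S9-N7, 0.29. How far along the way is that? C4-C8 has made 42% of its change in bond order at the transition state, and S9-N7 has made 31% of its change in bond order. Where does that place the saddle point between the two ends? On average the two forming bonds stand at 37% of their change in bond order, and the transition state is early. Is there an intermediate on the way? In the calculation, the path has a single stage. And the motion across the saddle point? You find a single imaginary frequency of 462i cm-1, and of the stretching of the two forming bonds in the imaginary mode, C4-C8 makes up 91%.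

Now the height of the climb. Unless something else is named, barriers are counted from the complex of the two partners and given in free energy (harmonic, 1 atm), in the gas phase, at ωB97M-V/def2-TZVP//B3LYP-D3(BJ)/def2-SVP. The calculation gives a 25.3 kcal/mol barrier above the complex of the two partners, in free energy (harmonic, 1 atm) at ωB97M-V/def2-TZVP//B3LYP-D3(BJ)/def2-SVP in the gas phase. What does it cost to bend each partner into shape? The electronic distortion energy of partner A at B3LYP-D3(BJ)/def2-SVP in the gas phase, 21.1 kcal/mol, is larger than that of partner B, 8.6 kcal/mol. Bring in the attraction between them, and the 21.1 kcal/mol of electronic energy to distort partner A, the 8.6 kcal/mol of electronic energy to distort partner B and the electronic interaction energy of -18.5 kcal/mol between them add up to the barrier of 11.2 kcal/mol in electronic energy above the separated molecules at B3LYP-D3(BJ)/def2-SVP in the gas phase. Which pairing of frontier orbitals has the narrower gap? The gap from the HOMO of partner B to the LUMO of partner A at B3LYP-D3(BJ)/def2-SVP, 5.7 eV, is larger than the gap from the HOMO of partner A to the LUMO of partner B at B3LYP-D3(BJ)/def2-SVP, 4.9 eV. Where does the step end, then? You finish on a reaction energy that comes to -21.9 kcal/mol between the minima at the two ends of the path, in free energy (harmonic, 1 atm) at ωB97M-V/def2-TZVP//B3LYP-D3(BJ)/def2-SVP in the gas phase.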